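`[BH3-:4][NH3+:9].Cc1ccc([C:8](C(F)(F)F)=[O:3])cc1`

C8 carries a trifluoromethyl group and a benzene ring and has a double bond to O3, and B4 is bonded directly to N9, in the step drawn as `[BH3-:4][NH3+:9].Cc1ccc([C:8](C(F)(F)F)=[O:3])cc1>>[BH2:4][NH2:9].Cc1ccc([C@@H:8](C(F)(F)F)[OH:3])cc1`. The step drawn here, read from left to right, is a transfer of two hydrogens from an amine borane to a carbonyl group.

Two molecules stand on the left. The amine borane `[BH3-:4][NH3+:9]` has three hydrogens on the boron B4 and three on the nitrogen N9, with a formal minus charge on B4 and a formal plus charge on N9. H4 is one of the hydrogens on B4, and H9 is one of those on N9. The ketone `Cc1ccc([C:8](=[O:3])C(F)(F)F)cc1` has a methyl group on its six-membered ring, across the ring from the carbon that bears C8.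

Two molecules stand on the right as well. In `[BH2:4][NH2:9]` there are two hydrogens on B4 and two on N9, and neither atom carries a formal charge. The other product is the alcohol `Cc1ccc([C@H:8]([OH:3])C(F)(F)F)cc1`, with a hydroxyl group made up of O3 and the former H9.

The new bonds on the product side are H9-O3 and H4-C8. The bonds that are gone are H9-N9 and B4-H4. H4 passes from B4 to C8, and H9 passes from N9 to O3. C8-O3 drops to a single bond. With H4 and O3 beside its two carbon neighbours, C8 bears four different groups, and the drawing gives this centre one fixed handedness.

A reaction energy is the difference between the separate, relaxed molecules of the two sides; the comparison is of electronic energies in the gas phase; one set of geometries, optimised at B3LYP-D3(BJ)/def2-SVP, serves both levels. At M06-2X/def2-TZVP this step's reaction energy is -28.2 kcal/mol; at ωB97M-V/def2-TZVP it is -26.0 kcal/mol, a shift of +2.2 kcal/mol. Over 296 counted steps of this class, the same change of level shifts the reaction energy by +2.3 kcal/mol in the median, by +2.0 kcal/mol to +2.7 kcal/mol in eight of ten; this step is among those counted and lies inside that span. With a further step of this class in hand, the class's rule gives its reaction energy at ωB97M-V/def2-TZVP as the one at M06-2X/def2-TZVP plus 2.3 kcal/mol; the margin is 0.4 kcal/mol (how far the span above reaches from its median); the margin tells how well the one level can stand in for the other in this class, not how accurate either is. Applied to this step, the rule turns -28.2 kcal/mol into -25.9 kcal/mol (plus 2.3 kcal/mol); at ωB97M-V/def2-TZVP the calculation gives -26.0 kcal/mol; 0.1 kcal/mol apart, inside the margin.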